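`Br/[CH:8]=[CH:7]/[CH:1]=[CH2:2].CC(=O)[C:6](C)=[CH2:5]`

Two carbon-carbon bonds have to be made: C2-C6 forms and C8-C5 forms. No bond is broken outright. C2-C1 drops to a single bond, C7-C8 drops to a single bond, and C6-C5 drops to a single bond, while C1-C7 rises to a double bond.

Which molecules bring these atoms? The diene `Br/[CH:8]=[CH:7]/[CH:1]=[CH2:2]` carries C2, C1, C7 and C8 in a chain, with bromine on C8. The alkene `CC(=O)[C:6](C)=[CH2:5]` carries C5 as a methylene end and C6, which bears a methyl group and an acetyl group. The product `CC(=O)[C@:6]1(C)[CH2:2][CH:1]=[CH:7][C@H:8](Br)[CH2:5]1` is a cyclohexene in which C6 is joined to C2 and C5 is joined to C8.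

What shape does the saddle point have? The reacting atoms form a ring of six atoms there, the diene is s-cis, and the approach is endo.

Which convention do the energies use? Here the level is B3LYP-D3(BJ)/def2-SVP in the gas phase and the energies are given in electronic energy, unless something else is named; a barrier is counted from the separated molecules. The saddle point and the minima on both sides were optimised at this level, and every other level named below is a single point on those structures.

How high is the climb from the two separated molecules, and what does ring closure give back? For the climb the calculation finds a 12.8 kcal/mol barrier in electronic energy above the separated molecules at B3LYP-D3(BJ)/def2-SVP in the gas phase. Across the whole step there is a reaction energy in electronic energy between the separate, relaxed molecules of the two sides at B3LYP-D3(BJ)/def2-SVP in the gas phase that comes to -44.5 kcal/mol.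

What does the next level, with the same functional name and another basis set, give on the same structures? The saddle point now stands at a 16.9 kcal/mol barrier in electronic energy above the separated molecules at B3LYP-D3(BJ)/def2-TZVP//B3LYP-D3(BJ)/def2-SVP in the gas phase. As for the shift, going from B3LYP-D3(BJ)/def2-SVP to B3LYP-D3(BJ)/def2-TZVP//B3LYP-D3(BJ)/def2-SVP, in electronic energy in the gas phase, raises the barrier, counted from the separated molecules, by 4.0 kcal/mol. The step as a whole has a reaction energy in electronic energy between the separate, relaxed molecules of the two sides at B3LYP-D3(BJ)/def2-TZVP//B3LYP-D3(BJ)/def2-SVP in the gas phase that comes to -36.9 kcal/mol.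

What does the third level give? Its single points yield a 14.4 kcal/mol barrier in electronic energy above the separated molecules at PBE0-D3(BJ)/def2-TZVP//B3LYP-D3(BJ)/def2-SVP in the gas phase. For the two sides of the step they yield a reaction energy in electronic energy between the separate, relaxed molecules of the two sides at PBE0-D3(BJ)/def2-TZVP//B3LYP-D3(BJ)/def2-SVP in the gas phase that comes to -47.1 kcal/mol. Against the level of the geometry, going from B3LYP-D3(BJ)/def2-SVP to PBE0-D3(BJ)/def2-TZVP//B3LYP-D3(BJ)/def2-SVP, in electronic energy in the gas phase, raises the barrier, counted from the separated molecules, by 1.6 kcal/mol.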